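The acetoxymethyl member: `c1ccc([C:6]#[N+:3][S-:8])cc1.CC(=O)OCC[C:1]#[CH:7]>>CC(=O)OCC[c:1]1[s:8][n:3][c:6](-c2ccccc2)[cH:7]1`

The 3-furyl member: `c1ccc([C:6]#[N+:3][S-:8])cc1.c1cc(C[C:1]#[CH:7])co1>>c1ccc(-[c:6]2[n:3][s:8][c:1](Cc3ccoc3)[cH:7]2)cc1`

Each of the two reactions drawn here, read from left to right, is a 1,3-dipolar cycloaddition of a nitrile sulfide to an alkyne.

Same in both: the nitrile sulfide. A phenyl ring is bonded to C6, C6 is triple-bonded to N3, and N3 is bonded to S8, with the formal plus on N3 and the formal minus on S8. Also the same: the partner is a terminal alkyne, with C7 carrying the hydrogen and C1 carrying a methylene carbon.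

Two bonds form in each reaction, C6-C7 and S8-C1. The drawing marks no bond as breaking. C6-N3 and C7-C1 are triple bonds on the left and ring bonds on the right, and N3 stays bonded to S8.

The one group that changes hangs on that methylene carbon. In the acetoxymethyl member it is a second methylene whose oxygen carries an acetyl group, which makes an ester. In the 3-furyl member it is a furan, a five-membered ring of four carbons and one oxygen, attached through a ring carbon that has no bond to the ring oxygen. Neither group stands on a reacting atom: the methylene carbon lies between the group and C1.

Each product is a five-membered isothiazole ring bearing a phenyl group and a side chain. Going round the ring: S8, N3, C6, C7, C1. The phenyl stays on C6, C7 keeps its hydrogen, and C1 keeps the side chain with the changed group.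

Every barrier below is an electronic energy in the gas phase; one set of geometries, from B3LYP-D3(BJ)/def2-SVP, serves both levels; a barrier means, for both members, the height above the separated molecules; a gap is called only where it is larger than 1.0 kcal/mol.

At B3LYP-D3(BJ)/def2-SVP the barrier is 5.4 kcal/mol for the acetoxymethyl member and 6.7 kcal/mol for the 3-furyl member; between the two lies a gap of 1.3 kcal/mol, the acetoxymethyl member being the lower.

At ωB97M-V/def2-TZVP the calculation gives 11.2 kcal/mol for the acetoxymethyl member and 10.6 kcal/mol for the 3-furyl member: the two lie 0.6 kcal/mol apart, too close to call.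

Set against B3LYP-D3(BJ)/def2-SVP, ωB97M-V/def2-TZVP moves the acetoxymethyl member's barrier by +5.8 kcal/mol and the 3-furyl member's by +3.9 kcal/mol; the gap between the two, counted as the 3-furyl member's barrier less the acetoxymethyl member's, changes from +1.3 kcal/mol to -0.6 kcal/mol, by 1.9 kcal/mol.

Across 343 counted pairs of 273 reactions in this class, the median size of a barrier's move is 3.8 kcal/mol, that of a gap's move 0.3 kcal/mol; 0.7 kcal/mol or less is the move of eight gaps in ten; the order that is called at B3LYP-D3(BJ)/def2-SVP, in 116 pairs, stands at ωB97M-V/def2-TZVP in 96, is turned round in none and is too close to call in 20; this pair is one of those counted.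

If a further pair of this class is in question, take the gap at B3LYP-D3(BJ)/def2-SVP as the estimate of the gap at ωB97M-V/def2-TZVP, usually to within 0.7 kcal/mol; the barriers themselves move at least twice as far: 3.8 kcal/mol in the median against 0.3 kcal/mol; none of these numbers says how accurate either level is.

This pair's own move of the gap, 1.9 kcal/mol, lies beyond the 0.7 kcal/mol that covers eight cases of ten; the order of the two is called at B3LYP-D3(BJ)/def2-SVP and too close to call at ωB97M-V/def2-TZVP.

How often such an estimate holds was counted on some computed cases of the class; for further cases it may hold less often.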